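`CC(=O)Oc1cc(C)c[n:1]c1.C[C:4](=[O:2])[O:5][OH:9]`

Note to self, so I can rebuild this later. On the pyridine side the reacting atom is the ring nitrogen N1. Both ring carbons next to N1 carry only hydrogen, and the acetoxy group and the methyl group each sit one carbon further out, meta to N1. On the peracid side O9 is the terminal oxygen: it carries H9 and is bonded to O5, and O5 is bonded to C4. C4 bears a methyl group and the carbonyl oxygen O2.

The step as drawn: `CC(=O)Oc1cc(C)c[n:1]c1.C[C:4](=[O:2])[O:5][OH:9]>>CC(=O)Oc1cc(C)c[n+:1]([O-:9])c1.C[C:4]([OH:2])=[O:5]`.

As drawn, from left to right, this step is an oxidation of a pyridine at nitrogen to its N-oxide by a peracid.

Two bonds form, N1-O9 and H9-O2, and two break, O9-H9 and O9-O5. In the drawn structures C4-O2 drops to a single bond and O5-C4 rises to a double bond.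

The forecaster reasoned that the methyl group and the acetoxy group would roughly cancel at N1. It argued that the gas phase would give no polar medium to stabilise the charge separation. It guessed a barrier from these two points. The forecaster pictured N1 attacking O9 and O9-O5 stretching first. It expected H9 to cross to O2 only once O9 was bound to N1. The forecaster concluded that N1-O9 would change before O9-H9. It reasoned that one transition state would still give a path in two stages. The forecaster judged that the transition state would be late, since O9-O5 should be largely broken and N1-O9 well formed by the time the proton moved.

Now for the path itself. Unless the sentence names something else, read every energy as electronic energy at B3LYP-D3(BJ)/def2-SVP in the gas phase and every barrier as measured from the complex of the two partners. The bond orders are of Wiberg's kind, in the IAO basis and the charges are IAO charges.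

The atoms to watch are N1 and O9: once 4% of the stretch of the path in which the bonds change lies behind, the electronic energy at B3LYP-D3(BJ)/def2-SVP in the gas phase has come to 17.9 kcal/mol above the complex of the two partners; N1-O9 measures 2.13 Å (bond order 0.13), H9-O2 measures 1.74 Å (0.10), O9-H9 measures 0.99 Å (0.74), O9-O5 measures 1.54 Å (0.84).

Where does the transition state lie? The transition state comes at 45% of the stretch of the path in which the bonds change. Its position in bond-order terms: the blind forecast that the transition state would be late does not hold: at the transition state the four forming and breaking bonds stand, on average, at 30% of their change in bond order; under 40% counts as early and over 60% as late, so it is early; the per cent of the stretch measures something else, the place on the way.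

How high is the climb? The calculation gives a 31.5 kcal/mol barrier above the complex of the two partners, in electronic energy at ωB97M-V/def2-TZVP//B3LYP-D3(BJ)/def2-SVP in the gas phase. Beside it stands a 25.9 kcal/mol barrier above the complex of the two partners, in electronic energy at B3LYP-D3(BJ)/def2-SVP in the gas phase. The blind forecast of 20.0 kcal/mol for the barrier in electronic energy above the complex of the two partners at B3LYP-D3(BJ)/def2-SVP in the gas phase lies 5.9 kcal/mol under the calculated value.

Do the bonds change together or one after the other? Along the path O9-H9 lags behind O9-O5. For the proton's new partner, along the path O9-O5 changes before H9-O2. As for N1-O9 and O9-H9, the blind forecast that N1-O9 would change before O9-H9 along the path holds: along the path N1-O9 changes before O9-H9. The forecast that the path would run in two stages does not hold: the path runs in one stage.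

The next atoms to check are H9, O9 and O2: once 50% of the stretch of the path in which the bonds change lies behind, the electronic energy at B3LYP-D3(BJ)/def2-SVP in the gas phase has come to 25.7 kcal/mol above the complex of the two partners; N1-O9 measures 1.77 Å (bond order 0.55), H9-O2 measures 1.57 Å (0.19), O9-H9 measures 1.02 Å (0.67), O9-O5 measures 1.94 Å (0.39).

At 50% of that stretch the path is not yet at its end: the energy there lies 54.2 kcal/mol above the minimum at the product end of the path. Last comes a -28.5 kcal/mol reaction energy between the minima at the two ends of the path, in electronic energy at B3LYP-D3(BJ)/def2-SVP in the gas phase.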